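Exam question: how does the step `C/[N+:6]([CH2-:9])=[CH:3]/C.N#CC[CH:8]=[CH2:7]>>C[N:6]1[CH2:9][CH2:7][C@@H:8](CC#N)[C@H:3]1C` run from its reactant end to its product end, and how high is its barrier?

Two bonds have to be made, C3-C8 and C9-C7, and no bond is drawn as broken. C3-N6 drops to a single bond, and C8-C7 drops to a single bond. As drawn, from left to right, this step is a 1,3-dipolar cycloaddition of an azomethine ylide to an alkene.

The ylide is `C/[N+:6]([CH2-:9])=[CH:3]/C`. N6 stands between C3 and C9, bears a methyl group and carries a formal positive charge. C9 is a methylene end with a formal negative charge, and C3 bears a methyl group and is joined to N6 by the drawn double bond. The alkene is `N#CC[CH:8]=[CH2:7]`. C7 is its terminal methylene carbon, and C8 is joined through a methylene carbon to the cyano group. Each new bond joins one end of the ylide to one end of the alkene: C3 to C8, and C9 to C7. N6 receives no new bond. The drawn product is `C[N:6]1[CH2:9][CH2:7][C@@H:8](CC#N)[C@H:3]1C`, with a five-membered ring of N6, C9, C7, C8 and C3. In that ring, C3 keeps its methyl group, N6 keeps its methyl group and C8 keeps the cyanomethyl group. C3 and C8 are the two stereocentres as drawn. The transition state on this path is exo.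

For all that comes now, the level is B3LYP-D3(BJ)/def2-SVP in the gas phase, the energies are given in electronic energy and a barrier is counted from the complex of the two partners, unless something else is named. Throughout, bond orders are Wiberg bond orders in the IAO basis and charges are IAO charges.

The pairs to watch are C3 with C8 and C9 with C7: at 25% of the stretch of the path in which the bonds change, the electronic energy at B3LYP-D3(BJ)/def2-SVP in the gas phase is 2.9 kcal/mol above the complex of the two partners, with C3-C8 at 2.57 Å (bond order 0.20), C9-C7 at 2.54 Å (0.22).

Where does the transition state lie? The transition state is reached at 32% of the stretch of the path in which the bonds change.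

How high is the barrier? The calculation gives a 3.2 kcal/mol barrier in electronic energy above the complex of the two partners at B3LYP-D3(BJ)/def2-SVP in the gas phase. Beside it stands a 4.5 kcal/mol barrier in electronic energy above the complex of the two partners at ωB97M-V/def2-TZVP//B3LYP-D3(BJ)/def2-SVP in the gas phase.

How far have the two forming bonds come at the transition state? The two forming bonds have made 24% of their change in bond order at the transition state, on average: by that measure (under 40% early, over 60% late) it is early; where it lies on the way, in per cent of the stretch, is another measure. In the calculation, along the path the bonds change in one stage.

Beyond the transition state, the same two pairs stay in view: at 73% of the stretch of the path in which the bonds change, the electronic energy at B3LYP-D3(BJ)/def2-SVP in the gas phase is 17.1 kcal/mol below the complex of the two partners, with C3-C8 at 2.03 Å (bond order 0.72), C9-C7 at 1.96 Å (0.79).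

The path goes on beyond the point at 73% of that stretch: the energy there is still 39.5 kcal/mol above the minimum at the product end of the path. Overall the step has a -56.6 kcal/mol reaction energy in electronic energy between the minima at the two ends of the path at B3LYP-D3(BJ)/def2-SVP in the gas phase.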